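What is the barrier of this step, `CC(C)Oc1cc[c:3]([O:6][C:2](C)=[S:5])cc1>>CC(C)Oc1cc[c:3]([S:5][C:2](C)=[O:6])cc1`, and what allowance does a next step of its kind need?

The bond to make is C3-S5, and the bond to break is C3-O6. The step drawn here, read from left to right, is a 1,3 shift of an aryl group from oxygen to sulfur in O-aryl thiono compounds. The reactant, `C[C:2](=[S:5])[O:6][c:3]1ccc(OC(C)C)cc1`, is a thionoester. Its carbon C2 bears a methyl group, a double bond to S5 and a single bond to O6. O6 is the bridge from C2 to C3, a carbon of a benzene ring. C3 has two ring carbons as neighbours, each bearing a hydrogen, and the ring carbon para to C3 bears an isopropoxy group. S5 is a terminal atom with C2 as its one neighbour. In the product, `C[C:2](=[O:6])[S:5][c:3]1ccc(OC(C)C)cc1`, a thioester, the new C3-S5 bond ties the ring to sulfur, and S5 now bridges C2 and C3. O6-C2 rises to a double bond and C2-S5 drops to a single bond, which leaves O6 as a carbonyl oxygen with C2 as its one neighbour.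

On geometries from B3LYP-D3(BJ)/def2-SVP throughout: electronic energies in the gas phase, with barriers from the reactant at its lowest located minimum. This step's barrier reads 44.0 kcal/mol at B3LYP-D3(BJ)/def2-SVP and 42.0 kcal/mol at B3LYP-D3(BJ)/def2-TZVP, a move by -2.0 kcal/mol. In its class the 253 steps computed alike have a median move of -2.3 kcal/mol; eight of ten moves range from -2.5 kcal/mol to -1.9 kcal/mol: this step lies inside that span. The class's median added to the barrier at B3LYP-D3(BJ)/def2-SVP estimates the barrier at B3LYP-D3(BJ)/def2-TZVP for a next step computed alike, 0.4 kcal/mol being the allowance: among the steps counted the allowance covered eight of ten or more. If nothing is added, this step's barrier at B3LYP-D3(BJ)/def2-SVP is 2.0 kcal/mol off the one at B3LYP-D3(BJ)/def2-TZVP; the class's median added gives a sum of 41.7 kcal/mol, 0.3 kcal/mol away: within the allowance. This step belongs to the 253 steps counted.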